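`NC(=O)C(=O)[CH2:5][NH2:6]`

Three bonds to track. C5-H5a breaks. C5-H5b breaks. H5a-H5b forms. I start from `NC(=O)C(=O)[CH2:5][NH2:6]`. C5 is a methylene carbon that sits between a ketone carbonyl and the amino nitrogen N6. Both of its hydrogens, H5b and H5a, go. They go as one molecule, `[H][H]`.

What stays? I write it as `NC(=O)C(=O)[C-:5]=[NH2+:6]`. C5 now has no hydrogen and carries a formal negative charge. N6 keeps its two hydrogens and carries a formal positive charge. The drawing gives C5-N6 a double bond where the reactant had a single one. The keto amide part of the chain is drawn the same on both sides.

Now the saddle point. The reacting atoms there are C5, H5b and H5a, and they form a ring of three atoms. Both hydrogens leave from the same carbon.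

I commit to that picture and move to the energies. My questions are plain. How high is the barrier? How much energy separates the two ends of the path? How much does each number move when the level changes while the structures stay as they are?

The convention comes before any value: the level is B3LYP-D3(BJ)/def2-SVP in the gas phase and the energies are given in electronic energy, unless something else is named; a barrier is counted from the minimum at the reactant end of the path.

I take the level of the geometries to begin with. For the climb the calculation gives a barrier in electronic energy above the minimum at the reactant end of the path at B3LYP-D3(BJ)/def2-SVP in the gas phase that comes to 71.7 kcal/mol. For the two ends it gives a reaction energy of 58.3 kcal/mol in electronic energy between the minima at the two ends of the path at B3LYP-D3(BJ)/def2-SVP in the gas phase.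

Next level, same structures. The calculation gives a barrier in electronic energy above the minimum at the reactant end of the path at M06-2X/def2-TZVP//B3LYP-D3(BJ)/def2-SVP in the gas phase that comes to 78.8 kcal/mol. As for the shift, in electronic energy in the gas phase, the change from B3LYP-D3(BJ)/def2-SVP to M06-2X/def2-TZVP//B3LYP-D3(BJ)/def2-SVP raises the barrier, counted from the minimum at the reactant end of the path, by 7.1 kcal/mol. Between the ends of the path the calculation gives a reaction energy of 62.2 kcal/mol in electronic energy between the minima at the two ends of the path at M06-2X/def2-TZVP//B3LYP-D3(BJ)/def2-SVP in the gas phase.

One level is left. Here the calculation gives a barrier in electronic energy above the minimum at the reactant end of the path at ωB97M-V/def2-TZVP//B3LYP-D3(BJ)/def2-SVP in the gas phase that comes to 77.6 kcal/mol. Between the ends it gives a reaction energy of 60.9 kcal/mol in electronic energy between the minima at the two ends of the path at ωB97M-V/def2-TZVP//B3LYP-D3(BJ)/def2-SVP in the gas phase. As for the shift, in electronic energy in the gas phase, the change from B3LYP-D3(BJ)/def2-SVP to ωB97M-V/def2-TZVP//B3LYP-D3(BJ)/def2-SVP raises the barrier, counted from the minimum at the reactant end of the path, by 5.9 kcal/mol.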